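Bonds to make and break in `c1cc([C:8]#[CH:6])co1.C[S:7][OH:4]>>C[S@@:7](/[CH:6]=[CH:8]/c1ccoc1)=[O:4]`: C8-H4 forms, C6-S7 forms, O4-H4 breaks. Reading the labels on the left: H4 is bonded to O4, and S7 carries O4 and the methyl group. In the alkyne, C6 is the terminal carbon with its own hydrogen, and C8 carries the five-membered ring. On the right, S7 is bonded to C6, the former H4 is bonded to C8, and the ring stays on C8. C8-C6 is drawn triple in `C#Cc1ccoc1` and double in `C[S@:7](=[O:4])/[CH:6]=[CH:8]/c1ccoc1`. The link between sulfur and O4 is drawn single on the left and double on the right. So H4 ends up on one alkyne carbon and S7 on the other.

The step drawn here, read from left to right, is a syn addition of a sulfenic acid to an alkyne over five centres, giving the vinyl sulfoxide.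

The saddle point and the minima on both sides were optimised at B3LYP-D3(BJ)/def2-SVP in the gas phase. The other two levels, M06-2X/6-311+G(d,p) and ωB97X-D/6-311+G(d,p), are single points on those structures. What I want to pin down for this one saddle point: how high is the barrier at the level of the geometry? What does each single-point level do to that number, and in which direction? Does the reaction energy differ from level to level as well?

Convention for these notes: here the level is B3LYP-D3(BJ)/def2-SVP in the gas phase, energies are told in electronic energy and a barrier is measured from the separated molecules, save where something else is named. Shifts come before absolute values, one level at a time. For the first single-point level, from B3LYP-D3(BJ)/def2-SVP to M06-2X/6-311+G(d,p)//B3LYP-D3(BJ)/def2-SVP the barrier, counted from the separated molecules, rises by 7.8 kcal/mol; both barriers are in electronic energy in the gas phase. For the second, from B3LYP-D3(BJ)/def2-SVP to ωB97X-D/6-311+G(d,p)//B3LYP-D3(BJ)/def2-SVP the barrier, counted from the separated molecules, rises by 7.9 kcal/mol; both barriers are in electronic energy in the gas phase.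

Now the barriers themselves, starting with the level of the geometry and then taking the single points in the order used for the shifts. For the step as drawn, the calculation gives an 8.8 kcal/mol barrier above the separated molecules, in electronic energy at B3LYP-D3(BJ)/def2-SVP in the gas phase. Next comes a 16.6 kcal/mol barrier above the separated molecules, in electronic energy at M06-2X/6-311+G(d,p)//B3LYP-D3(BJ)/def2-SVP in the gas phase. The last entry in my notes is a 16.7 kcal/mol barrier above the separated molecules, in electronic energy at ωB97X-D/6-311+G(d,p)//B3LYP-D3(BJ)/def2-SVP in the gas phase.

Now the two ends of the step: `C#Cc1ccoc1` and `CSO` on one side, `C[S@](=O)/C=C/c1ccoc1` on the other. The levels stay in the same order here. The calculation starts with a reaction energy that comes to -27.0 kcal/mol between the separate, relaxed molecules of the two sides, in electronic energy at B3LYP-D3(BJ)/def2-SVP in the gas phase. Next comes a reaction energy that comes to -21.2 kcal/mol between the separate, relaxed molecules of the two sides, in electronic energy at M06-2X/6-311+G(d,p)//B3LYP-D3(BJ)/def2-SVP in the gas phase. The last entry is a reaction energy that comes to -24.7 kcal/mol between the separate, relaxed molecules of the two sides, in electronic energy at ωB97X-D/6-311+G(d,p)//B3LYP-D3(BJ)/def2-SVP in the gas phase. Outside that comparison, ωB97M-V/def2-TZVP, which benchmarks usually find more accurate, gives this step a barrier of 14.0 kcal/mol and a reaction energy of -31.9 kcal/mol on the same geometries.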